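Which bonds have to be made and broken in `C[C:7]#[N+:8][N-:9]/[C:5](C)=[N:4]/Cc1ccccc1>>C[c:7]1[n:8][n:9][c:5](C)[n:4]1Cc1ccccc1`, and what does each reacting atom carry on either side of the arrow?

The step drawn here, read from left to right, is a ring closure of an N-imidoyl nitrile imine to a 4H-1,2,4-triazole.

One new bond has to be made, C7-N4, and none has to be broken outright; the remaining changes are changes of order between atoms that stay bonded. The reactant is an open chain. C7 carries a methyl group and is triply bonded to N8, which bears a formal positive charge. N8 is joined to N9, which bears a formal negative charge and is singly bonded to C5. C5 carries the second methyl group and is doubly bonded to N4, and N4 carries the benzyl group. The new bond C7-N4 closes between the two ends of this chain, N4 and C7. C5-N4 drops to a single bond and N9-C5 rises to a double bond, while C7-N8, triple in the reactant, is double in the product when the ring is written with localised bonds. The product is a five-membered ring of C7, N8, N9, C5 and N4 with no formal charges, and N4 is now bonded to both C5 and C7 as well as to the benzyl group.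

In this class one molecule passes through the saddle point; its barriers here are measured from the reactant at its lowest located minimum, at B3LYP-D3(BJ)/def2-SVP, gas phase, on that level's own geometries and harmonic frequencies. The zero-point energy is the vibrational energy left at absolute zero; the saddle point's share less the starting point's is added to the electronic barrier. The electronic barrier of this step, 5.1 kcal/mol, becomes 5.0 kcal/mol with zero-point energy: the correction amounts to -0.1 kcal/mol. In the 33 steps counted for this class the median correction is -0.5 kcal/mol, four in five from -0.7 kcal/mol to -0.4 kcal/mol; this step's correction lies over that range. On a further step of the class take 0.5 kcal/mol off the electronic barrier and keep a margin of 0.2 kcal/mol: that held in at least four of five counted steps. Applied here the rule yields 4.6 kcal/mol, the calculation 5.0 kcal/mol; that leaves 0.4 kcal/mol, which is outside the margin.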